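You start where the forecaster started: with the structures, the bonds that change, the level and the medium, and with no number from the calculation at all. Here is the step: `[CH:9]#[N+:1][NH-:4].C/[CH:8]=[CH:3]/C1OCCO1>>C[C@H:8]1[CH:9]=[N:1][NH:4][C@@H:3]1C1OCCO1`. The step drawn here, read from left to right, is a 1,3-dipolar cycloaddition of a nitrile imine to an alkene. To name the players, partner A is `[CH:9]#[N+:1][NH-:4]`, which bears N1, N4 and C9, and partner B is `C/[CH:8]=[CH:3]/C1OCCO1`, which bears C3 and C8.

What can you read off the drawing? Partner A is a chain of three atoms, with a triple bond from C9 to N1, a positive formal charge on N1 and a negative one on N4. Partner B has a double bond between C8 and C3, with a methyl group on C8 and a dioxolane ring on C3. Two bonds form, C9-C8 and N4-C3, and these close a ring of five atoms. C9-N1 drops to a double bond, and C8-C3 drops to a single bond.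

Now, what would you make of this with no computer at hand? The forecaster reasoned that the carbon end of partner A was its more nucleophilic and more strongly interacting end. It judged the alkene fairly neutral. C9-C8 should therefore be the shorter of the two forming contacts at the transition state, with N4-C3 the longer one.

How far along would that transition state lie? The forecaster argued that two new sigma bonds would be bought with two pi bonds and a formal charge separation. That exchange should be strongly exothermic, and the transition state should therefore sit early, with long forming bonds.

And how high would the barrier be? The forecaster reasoned that a substituent on each alkene carbon would add to the barrier. It also thought that a fast dipole was meeting an unactivated alkene. The forecaster inferred its figure for the barrier from these two thoughts.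

Now turn to the calculation, and take the carbon-carbon contact to begin with. The optimised saddle point has a C9-C8 distance of 2.32 Å at the transition state. The forecast of 2.20 Å for C9-C8 was 0.12 Å too short, which counts as a hit. What about the contact at nitrogen? The same optimised structure has an N4-C3 distance of 2.36 Å. The forecast of 2.40 Å for N4-C3 was 0.04 Å too long, which counts as a hit. For scale, the path finishes with a C9-C8 distance of 1.52 Å at the product end of the path and an N4-C3 distance of 1.47 Å.

How far have these bonds come? You need a yardstick for that: charges are IAO charges and bond orders are Wiberg bond orders in the IAO basis, at B3LYP-D3(BJ)/def2-SVP. The saddle point carries a bond order of 0.28 for C9-C8 at the transition state and a bond order of 0.24 for N4-C3. Around them you find a bond order of 2.13 for C9-N1, a bond order of 1.62 for C8-C3 and a bond order of 1.49 for N1-N4. At the transition state, C9-C8 and N4-C3 are about equally far along. Along the path the bonds change in one stage. The two forming bonds have made 26% of their change in bond order on average at the transition state. The blind forecast that the transition state would be early holds: the saddle point is early.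

Does charge pass between the molecules? Partner A has given up 0.03 e of charge at the transition state, and partner B has taken up 0.03 e of charge at the transition state.

What about the energy? For the convention, here the level is ωB97M-V/def2-TZVP//B3LYP-D3(BJ)/def2-SVP in the gas phase, energies are told in electronic energy and a barrier is measured from the separated molecules, save where something else is named. Reaching the saddle-point shape comes at a price: the electronic distortion energy of partner A at B3LYP-D3(BJ)/def2-SVP in the gas phase, 12.6 kcal/mol, is larger than that of partner B, 5.9 kcal/mol. Against that price stands an electronic interaction energy of -14.4 kcal/mol between the two distorted partners at the transition state at B3LYP-D3(BJ)/def2-SVP in the gas phase. For the step as drawn, the calculation gives a reaction energy of -70.0 kcal/mol at ωB97M-V/def2-TZVP//B3LYP-D3(BJ)/def2-SVP in the gas phase, in electronic energy, between the separate, relaxed molecules of the two sides.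

And the barrier itself? On the geometries optimised at B3LYP-D3(BJ)/def2-SVP, the saddle point's and those of the minima on both sides, the barrier in electronic energy above the separated molecules in the gas phase comes to 4.0 kcal/mol at B3LYP-D3(BJ)/def2-SVP, 5.4 kcal/mol at M06-2X/6-31G(d), 7.8 kcal/mol at ωB97X-D/6-311+G(d,p), 7.2 kcal/mol at ωB97X-D/def2-SVP and 7.8 kcal/mol at ωB97M-V/def2-TZVP. The blind forecast of 13.5 kcal/mol for the barrier in electronic energy above the separated molecules at ωB97M-V/def2-TZVP//B3LYP-D3(BJ)/def2-SVP in the gas phase was 5.7 kcal/mol too high.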